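Start with what is drawn: `[CH2:9]=[CH:6][CH:4]=[CH2:3].Fc1ccc(C[CH:8]=[O:7])cc1>>Fc1ccc(C[C@H:8]2[CH2:9][CH:6]=[CH:4][CH2:3][O:7]2)cc1`. C8 bears a hydrogen, the double bond to O7 and a methylene group, and that methylene links C8 to a fluorophenyl ring. C9 and C3 are the unsubstituted methylene ends of the diene, with C6 and C4 between them. O7 carries nothing else.

As drawn, from left to right, this step is a hetero-Diels-Alder reaction of a diene with a heterodienophile.

What has to change? C9-C8 and C3-O7 form, C8-O7 drops to a single bond, C9-C6 and C4-C3 drop to single bonds, and C6-C4 rises to a double bond. The product holds a six-membered ring that contains O7. The saddle point in question is the exo one.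

What should such a step cost? The forecaster reasoned that the saturated carbon would cut the fluorophenyl group off electronically from the carbonyl. It judged that neither the diene nor the aldehyde was activated. The forecaster expected a barrier a little above that of the parent diene with formaldehyde. It thought the alkyl substituent on the carbonyl carbon would raise it.

And what should the step release? The forecaster reasoned that two pi bonds would be traded for two sigma bonds and a ring. It argued that a carbonyl pi bond should be stronger than an alkene pi bond. The forecaster concluded that the step should be less exothermic than the all-carbon version and still clearly downhill.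

Before any height can be named, the convention must be fixed: unless something else is named, barriers are counted from the separated molecules and given in electronic energy, in the gas phase, at ωB97M-V/def2-TZVP//B3LYP-D3(BJ)/def2-SVP. How high is the saddle point, then? The calculation arrives at a 25.0 kcal/mol barrier at ωB97M-V/def2-TZVP//B3LYP-D3(BJ)/def2-SVP in the gas phase, in electronic energy, above the separated molecules. The blind forecast of 27.0 kcal/mol for the barrier in electronic energy above the separated molecules at ωB97M-V/def2-TZVP//B3LYP-D3(BJ)/def2-SVP in the gas phase lies 2.0 kcal/mol over the calculated value and counts as a hit.

Is an electronic energy the quantity that has to be known? Counting zero-point energy gives a 27.4 kcal/mol barrier at ωB97M-V/def2-TZVP//B3LYP-D3(BJ)/def2-SVP in the gas phase, in electronic energy with zero-point energy, above the separated molecules. Enthalpy yields a 26.2 kcal/mol barrier at ωB97M-V/def2-TZVP//B3LYP-D3(BJ)/def2-SVP in the gas phase, in enthalpy, above the separated molecules. Free energy in the harmonic treatment gives a 41.0 kcal/mol barrier at ωB97M-V/def2-TZVP//B3LYP-D3(BJ)/def2-SVP in the gas phase, in free energy (harmonic, 1 atm), above the separated molecules. Treating the low modes after Grimme leaves a 41.2 kcal/mol barrier at ωB97M-V/def2-TZVP//B3LYP-D3(BJ)/def2-SVP in the gas phase, in free energy (low modes after Grimme, 1 atm), above the separated molecules.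

One more question concerns the reference. The standard state of a free energy names the reference at which each species is counted: a pressure for a gas, a molar concentration for a dissolved species. Moved to the molar scale, the harmonic free energy yields a 39.1 kcal/mol barrier at ωB97M-V/def2-TZVP//B3LYP-D3(BJ)/def2-SVP in the gas phase, in free energy (harmonic, 1 M), above the separated molecules. The low-mode treatment on that scale gives a 39.3 kcal/mol barrier at ωB97M-V/def2-TZVP//B3LYP-D3(BJ)/def2-SVP in the gas phase, in free energy (low modes after Grimme, 1 M), above the separated molecules.

What happens to the electronic barrier when the structures stay and the level changes? Keeping the structures of the saddle point and of the minima on both sides as B3LYP-D3(BJ)/def2-SVP gave them, the barrier in electronic energy above the separated molecules in the gas phase is 18.7 kcal/mol at B3LYP-D3(BJ)/def2-SVP, 24.8 kcal/mol at M06-2X/def2-TZVP, 20.1 kcal/mol at PBE0-D3(BJ)/def2-TZVP and 25.0 kcal/mol at ωB97M-V/def2-TZVP. How far does each step away from the geometry's own level reach? Set against B3LYP-D3(BJ)/def2-SVP, M06-2X/def2-TZVP//B3LYP-D3(BJ)/def2-SVP raises the barrier, counted from the separated molecules, by 6.1 kcal/mol; both barriers are in electronic energy in the gas phase. In the same comparison, set against B3LYP-D3(BJ)/def2-SVP, PBE0-D3(BJ)/def2-TZVP//B3LYP-D3(BJ)/def2-SVP raises the barrier, counted from the separated molecules, by 1.4 kcal/mol; both barriers are in electronic energy in the gas phase.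

Does the surrounding medium count? Going from the gas phase to the SMD (solvation model based on density) continuum model of toluene at B3LYP-D3(BJ)/def2-SVP, in electronic energy, raises the barrier, counted from the separated molecules, by 1.2 kcal/mol. A second setting answers as well: going from the gas phase to the SMD (solvation model based on density) continuum model of acetonitrile at B3LYP-D3(BJ)/def2-SVP, in electronic energy, raises the barrier, counted from the separated molecules, by 1.7 kcal/mol. A third remains: going from the gas phase to a conductor-like polarizable continuum model of acetonitrile at B3LYP-D3(BJ)/def2-SVP, in electronic energy, raises the barrier, counted from the separated molecules, by 1.9 kcal/mol.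

Where does the step lead? The path ends with a reaction energy of -25.5 kcal/mol at B3LYP-D3(BJ)/def2-SVP in the gas phase, in electronic energy, between the minima at the two ends of the path. Single points give a reaction energy of -27.1 kcal/mol at ωB97M-V/def2-TZVP//B3LYP-D3(BJ)/def2-SVP in the gas phase, in electronic energy, between the minima at the two ends of the path. Separated molecules give a reaction energy of -28.2 kcal/mol at ωB97M-V/def2-TZVP//B3LYP-D3(BJ)/def2-SVP in the gas phase, in electronic energy, between the separate, relaxed molecules of the two sides. The blind forecast of -22.0 kcal/mol for the reaction energy in electronic energy between the separate, relaxed molecules of the two sides at ωB97M-V/def2-TZVP//B3LYP-D3(BJ)/def2-SVP in the gas phase lies 6.2 kcal/mol over the calculated value.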